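In `C/[C:7](=[CH:2]/[C:9](c1ncco1)=[O:5])[O:3][SiH:6](C)C>>C[C:7](/[CH:2]=[C:9](/c1ncco1)[O:5][SiH:6](C)C)=[O:3]`, O5-Si6 forms and O3-Si6 breaks.

As drawn, from left to right, this step is a 1,5-shift of a silyl group between the two oxygens of a silyl enol ether of a 1,3-dicarbonyl compound.

What does the reactant hold between its two oxygens? A chain of three carbons runs from C7 through C2 to C9. C7 carries a methyl group and O3, and it is joined to C2 by a double bond. C2 carries one hydrogen and is joined to C9 by a single bond. C9 carries O5 through a double bond, which makes it a ketone carbon, and its third neighbour is an oxazole ring.

Where does the silicon sit? It sits on O3. Si6 carries one hydrogen and two methyl groups, and the drawn product shows these three still on it. O5 has no bond to silicon in the reactant.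

What is attached to C9? The oxazole is a five-membered ring with one nitrogen and one oxygen, joined to C9 through the ring carbon that lies between those two atoms. No bond of this ring is among those that change, and the same goes for the methyl group on C7.

Which other bonds change in the step? C7-O3 rises to a double bond and C2-C7 drops to a single bond. C9-C2 rises to a double bond and O5-C9 drops to a single bond.

What is new in the product? C7 is now a ketone carbon, and C9 is the oxygen-bearing end of a new double bond to C2, with the silyl group on O5.

Gas phase, electronic energies, barriers from the reactant at its lowest located minimum; the geometries come from B3LYP-D3(BJ)/def2-SVP.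

This step's barrier reads 8.0 kcal/mol at B3LYP-D3(BJ)/def2-SVP and 8.8 kcal/mol at B3LYP-D3(BJ)/def2-TZVP, a move by +0.8 kcal/mol.

Among the 49 steps of its class computed alike the median move is +0.8 kcal/mol; between +0.2 kcal/mol and +1.5 kcal/mol lie eight of ten: this step lies inside that span.

In eight of ten or more of these steps the class's median, added to the barrier at B3LYP-D3(BJ)/def2-SVP, gave the barrier at B3LYP-D3(BJ)/def2-TZVP to within 0.7 kcal/mol: on a next step of the class computed alike allow for that much.

Tried on this step: 8.8 kcal/mol expected, 8.8 kcal/mol found at B3LYP-D3(BJ)/def2-TZVP: off by 0.0 kcal/mol, inside the allowance.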